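`FC(F)[CH2:6][OH:4].CC[N:5]=[C:8](C)C>>FC(F)[CH:6]=[O:4].CC[NH:5][CH:8](C)C`

`FC(F)[CH2:6][OH:4].C[C:8](C)=[N:5]c1cc(F)cc(F)c1>>FC(F)[CH:6]=[O:4].C[CH:8](C)[NH:5]c1cc(F)cc(F)c1`

Read from left to right, both reactions drawn here are of one class: each is an uncatalysed transfer of two hydrogens from an alcohol to an imine.

One change between the two drawings: the group on N5. In the ethyl member N5 carries an ethyl group, bound through its methylene carbon. In the 3,5-difluorophenyl member N5 carries a 3,5-difluorophenyl ring, bound through a ring carbon. Its two fluorines stand on the ring carbons meta to that carbon. N5 is itself a reacting atom and gains a bond, so the changed group stands directly on the reacting centre in both cases.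

The alcohol is 2,2-difluoroethanol, the same molecule in both members. C6 bears O4, H6, a second hydrogen and a difluoromethyl group, and H4 is the hydroxyl hydrogen on O4. Each imine is derived from acetone: C8 bears two methyl groups and is double-bonded to N5.

Both members make and break the same bonds. H6-C8 and H4-N5 form; H6-C6 and O4-H4 break. H6 thus passes from carbon to carbon, and H4 passes from oxygen to nitrogen. C6-O4 rises to a double bond, and C8-N5 drops to a single bond.

Both members give difluoroacetaldehyde as one product. The other product is a secondary amine: N5 now holds the former H4, an isopropyl group built on C8, and the ethyl group or the 3,5-difluorophenyl ring it started with.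

No structure is optimised anew for either level: the geometries are those of B3LYP-D3(BJ)/def2-SVP; at 1.0 kcal/mol or less a gap counts as too close to call; every barrier below is an electronic energy in the gas phase; either member's barrier starts from the separated molecules.

At B3LYP-D3(BJ)/def2-SVP, the ethyl member has a barrier of 13.3 kcal/mol and the 3,5-difluorophenyl member one of 16.8 kcal/mol: the ethyl member has the lower barrier, by 3.5 kcal/mol.

The ethyl member's barrier stands at 25.0 kcal/mol and the 3,5-difluorophenyl member's at 29.5 kcal/mol at ωB97M-V/def2-TZVP: the two lie 4.5 kcal/mol apart, and the ethyl member has the lower barrier.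

Going from B3LYP-D3(BJ)/def2-SVP to ωB97M-V/def2-TZVP, the barrier of the ethyl member moves by +11.7 kcal/mol, that of the 3,5-difluorophenyl member by +12.7 kcal/mol: the gap (the 3,5-difluorophenyl member's barrier less the ethyl member's) goes from +3.5 kcal/mol to +4.5 kcal/mol and so moves by 1.0 kcal/mol.

Taking the counted pairs of the class together, 192 pairs of 189 reactions, barriers move by 11.0 kcal/mol in the median, gaps by 0.3 kcal/mol, each taken without its sign; in eight of ten pairs the gap moves by 0.7 kcal/mol at most; taken over the 103 pairs whose gap is called at B3LYP-D3(BJ)/def2-SVP: the same order at ωB97M-V/def2-TZVP in 89, the other order in none, too close to call in 14; this pair is one of those counted.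

For a further pair of this class, the gap at B3LYP-D3(BJ)/def2-SVP stands for the gap at ωB97M-V/def2-TZVP, give or take 0.7 kcal/mol in eight cases of ten; the barriers themselves move at least twice as far: 11.0 kcal/mol in the median against 0.3 kcal/mol; none of these numbers says how accurate either level is.

The gap of this pair moves by 1.0 kcal/mol, which lies beyond the 0.7 kcal/mol that covers eight cases of ten; the ethyl member has the lower barrier at B3LYP-D3(BJ)/def2-SVP and at ωB97M-V/def2-TZVP alike: the order holds.

How often such an estimate holds was counted on some computed cases of the class; for further cases it may hold less often.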